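`COC(=O)[CH:4]=[C:6](C)C.FC(F)(F)[C:9](=[O:1])[O:10][OH:3]`

C4 carries the ester group and one hydrogen. C6, its double-bonded neighbour, carries two methyl groups. In the partner, C9 bears the trifluoromethyl group and the carbonyl oxygen O1, and it is joined through O10 to O3, which holds H3. The step as drawn is `COC(=O)[CH:4]=[C:6](C)C.FC(F)(F)[C:9](=[O:1])[O:10][OH:3]>>COC(=O)[C@H:4]1[C:6](C)(C)[O:3]1.FC(F)(F)[C:9]([OH:1])=[O:10]`.

The step drawn here, read from left to right, is an epoxidation of an alkene by a peracid (the Prilezhaev reaction).

C4-O3 and C6-O3 form, so O3 closes a ring on C4 and C6. H3-O1 forms as well, while O3-H3 and O3-O10 break. C4-C6 drops to a single bond, C9-O1 drops to a single bond and O10-C9 rises to a double bond.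

What might one have expected from these structures? The forecaster reasoned that the trifluoromethyl group should make the peracid strongly electrophilic and lower the barrier. It reasoned that the ester group on C4 should raise the barrier, and it judged that the two effects would roughly balance. The forecaster mistook C6 with its two methyl groups for the more electron-rich end of the alkene, which in this conjugated ester is C4. It expected O3 to reach C6 first, and it expected C6-O3 to change before O3-H3. The forecaster reasoned that H3 would cross only once O1 had become basic enough. It pictured one barrier with no intermediate, so that the path would run in one stage. It expected a central transition state.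

For the energies along the path, unless something else is named, barriers are counted from the complex of the two partners and given in electronic energy, in the gas phase, at B3LYP-D3(BJ)/def2-SVP. For how far each bond has come, the bond orders are of Wiberg's kind, in the IAO basis.

The atoms to read are O3 and H3: the point at 1% of the stretch of the path in which the bonds change has an electronic energy at B3LYP-D3(BJ)/def2-SVP in the gas phase of 16.8 kcal/mol above the complex of the two partners, with 2.41 Å for C4-O3 (bond order 0.06), 2.43 Å for C6-O3 (0.05), 1.81 Å for H3-O1 (0.08), 0.99 Å for O3-H3 (0.77), 1.50 Å for O3-O10 (0.88).

Where does the transition state lie? The transition state is reached at 33% of the stretch of the path in which the bonds change. The blind forecast that the transition state would be central does not hold: judged by how far the bond changes have come at the transition state, 24% on average (under 40% early, over 60% late), the transition state is early; the per cent of the stretch says where it lies on the way, which is another measure.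

How high is the pass? The calculation arrives at a barrier of 29.3 kcal/mol in electronic energy above the complex of the two partners at ωB97M-V/def2-TZVP//B3LYP-D3(BJ)/def2-SVP in the gas phase. On the path itself it gives a barrier of 23.4 kcal/mol in electronic energy above the complex of the two partners at B3LYP-D3(BJ)/def2-SVP in the gas phase. The blind forecast of 15.0 kcal/mol for the barrier in electronic energy above the complex of the two partners at B3LYP-D3(BJ)/def2-SVP in the gas phase turned out 8.4 kcal/mol too low.

Do the bonds change together or one after the other? The blind forecast that C6-O3 would change before O3-H3 along the path holds: along the path C6-O3 changes before O3-H3. The peroxide bond is next: along the path O3-O10 changes before O3-H3. O3-O10 has made half of its change by 36% of the stretch of the path in which the bonds change. For O3-H3, O3-H3 has made half of its change by 88% of that stretch. On the transfer of H3, along the path H3-O1 and O3-H3 change together.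

And the number of stages? The blind forecast that the path would run in one stage holds: the path runs in one stage.

Then the atoms to read are O3, H3 and O1: the point at 98% of the stretch of the path in which the bonds change has an electronic energy at B3LYP-D3(BJ)/def2-SVP in the gas phase of 24.2 kcal/mol below the complex of the two partners, with 1.49 Å for C4-O3 (bond order 0.89), 1.60 Å for C6-O3 (0.80), 1.07 Å for H3-O1 (0.65), 1.57 Å for O3-H3 (0.19), 2.36 Å for O3-O10 (0.01). The guess that O3 would reach C6 first does not hold: at this point C4-O3 is ahead of C6-O3. The point at 98% of that stretch is not the path's end: its energy stands 26.3 kcal/mol above the minimum at the product end of the path. The calculation assigns the step a -50.5 kcal/mol reaction energy in electronic energy between the minima at the two ends of the path at B3LYP-D3(BJ)/def2-SVP in the gas phase.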